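I look at the step as drawn: `[Pd+:4]<-1([C@@H:1]([CH2:6]c2c(scc2)CN[C@@H]2C[C@H]3C[C@@H]([C@H]2C)C3(C)C)C(OC)=O)<-[P:2](CC[P:5]1(C(C)C)C(C)C)(C(C)C)C(C)C>>[PdH+:4]<-1<-2(<-[P:5](C(C)C)(CC[P:2]2(C(C)C)C(C)C)C(C)C)<-[CH:1](=[CH:6]1c1ccsc1CN[C@@H]1C[C@H]2C[C@@H]([C@H]1C)C2(C)C)C(=O)OC`. I begin at the far end, at the bridged carbon cage with two methyls on its bridge. One cage carbon carries an amine nitrogen. A methylene ties that nitrogen to a five-membered ring with one sulfur. The neighbouring ring carbon holds C6. C6 carries H6 and joins C1. C1 carries a methyl ester and sits on Pd4. A neural network potential named OrbMol v2 yielded both energies and geometries. In the starting complex Pd4 holds bis(diisopropylphosphino)ethane. The whole bears a single positive charge overall, and no counterion was included. At the start H6 and C6 are held by Pd4 in an agostic contact that is not drawn. The drawing shows a beta-hydride elimination at cationic palladium. By the drawing, Pd4-H6 forms, and C6-H6 breaks; C6 joins Pd4 as part of the bound alkene. This is a single step of the cycle, from a complex treated as already formed.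

The forecaster had the structures, the kind of step and a remark on the starting form, with no number, and judged that the side-on hold had already done much of the work, the electron-hungry cationic metal having stretched C6-H6 before the saddle point. What remained, the forecaster reasoned, was a short slide of H6 from C6 to Pd4 with little movement of heavy atoms, which pointed to a small barrier. Three features then had to be weighed, and the first two pushed upward: the ester on C1 strengthened the metal-carbon bond and made the new alkene a poorer donor, while P5 stood opposite the site where the hydride formed, a mildly poor pairing in a geometry held rigid by the chelate. The sulfur ring on C6 pulled the other way, steadying positive charge at C6 and sharing in the new double bond, which eased the break of C6-H6. The amine arm looked remote, good for only minor steric and conformational effects. The forecaster settled on a barrier a little above the very lowest values and a fairly late saddle point, with Pd4-H6 near a true hydride length and C6-H6 well stretched.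

Now the calculation. OrbMol v2 imitates ωB97M-V/def2-TZVPD, and a small network trained at that level on similar steps corrected the electronic energies. I take the energies first. Barriers count from the first minimum, as gas-phase electronic energy. The calculation finds a barrier of 3.0 kcal/mol. The path was traced from one initial conformer. The forecast of 5.5 kcal/mol for the barrier came out 2.5 kcal/mol too high. The end lies at 0.3 kcal/mol against the start, which counts as level. One barrier of the step, forward or back, is near the error of the method. Zero-point energy is not part of the electronic energies, and a hydrogen moves in this step.

I follow the moving hydrogen next. C6-H6 goes from 1.21 Å in the reactant form to 1.70 Å at the transition state, and the forecast of 1.53 Å for C6-H6 in the transition state was 0.17 Å too short. Pd4-H6 moves from 1.59 Å at the saddle point to 1.57 Å in the product form, and for Pd4-H6 at the saddle point the guess came to 1.62 Å, 0.03 Å too long. Then I check the carbons on the metal. In the reactant form Pd4-C6 is 2.32 Å, at the transition state 2.30 Å. In the reactant form Pd4-C1 is 2.06 Å, at the transition state 2.16 Å, in the product form 2.28 Å. C1-C6 moves from 1.49 Å through 1.41 Å in the transition state to 1.37 Å. I turn to the phosphorus arms. Pd4-P5 moves from 2.26 Å in the reactant form to 2.33 Å in the transition state and to 2.37 Å in the product form, and in the reactant form Pd4-P2 is 2.32 Å, at the saddle point 2.27 Å, in the product form 2.24 Å. At the start C1 stands across Pd4 from P2, at the end the former H6 from P5, and no rearranged form was computed. The bound alkene ends with its two groups on opposite sides of the double bond.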